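In `C[C:3]#[N+:9][N-:5]c1ccc(C#N)cc1.CS(=O)(=O)[C:4]#[N:2]>>CS(=O)(=O)[c:4]1[n:5](-c2ccc(C#N)cc2)[n:9][c:3](C)[n:2]1`, the bonds C3-N2 and N5-C4 have to form, and no atom is lost. As drawn, from left to right, this step is a 1,3-dipolar cycloaddition of a nitrile imine to a cyano group. Partner A is `C[C:3]#[N+:9][N-:5]c1ccc(C#N)cc1`, which bears C3, N5 and N9, and partner B is `CS(=O)(=O)[C:4]#[N:2]`, which bears N2 and C4. C3 carries a methyl group, N5 a benzene ring with a cyano group at the para position, and C4 a methylsulfonyl group. Each new bond has a substituted atom at one end or both: N5, with its ring, meets C4, with its sulfonyl group, while C3, with its methyl group, meets N2, which bears no substituent. The product holds a five-membered ring. Reading round that ring from C4 gives N5, N9, C3 and N2.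

The drawing leaves several matters open: how far has each new bond come at the saddle point, how much of the drawn triple bonds remains there, which partner gives up electrons, what does it cost to bend each partner into shape, and how high is the barrier?

The optimised transition state has lengths of 2.30 Å for C3-N2 and 2.19 Å for N5-C4 at the transition state. The ring closes with C3-N2 at 1.37 Å at the product end of the path and N5-C4 at 1.36 Å. For the bonding itself, the charges are IAO charges and the bond orders are of Wiberg's kind, in the IAO basis, at B3LYP-D3(BJ)/def2-SVP. The calculation finds a bond order of 0.18 for C3-N2 at the transition state and a bond order of 0.24 for N5-C4. The drawn triple bonds C3-N9 and N2-C4 show a bond order of 2.21 for C3-N9 and a bond order of 2.63 for N2-C4. In terms of progress, C3-N2 has made 14% of its change in bond order, and N5-C4 has made 18% of its change in bond order. At the transition state, N5-C4 and C3-N2 are about equally far along, with a synchronicity of 0.87 at the transition state. On average the two forming bonds stand at 16% of their change in bond order at the transition state, and this is an early transition state. Over the whole step, along the path the bonds change in one stage.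

Turning from geometry to charge, which partner gives electrons? Partner A has given up 0.17 e of charge at the transition state, and partner B has taken up 0.17 e of charge at the transition state.

Here the level is ωB97M-V/def2-TZVP//B3LYP-D3(BJ)/def2-SVP in the gas phase, energies are told in enthalpy and a barrier is measured from the separated molecules, save where something else is named. What does the bending of each partner cost? The electronic distortion energy of partner B at B3LYP-D3(BJ)/def2-SVP in the gas phase, 4.6 kcal/mol, is smaller than that of partner A, 9.9 kcal/mol. The contact itself brings an electronic interaction energy of -21.5 kcal/mol between the two distorted partners at the transition state at B3LYP-D3(BJ)/def2-SVP in the gas phase.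

How high is the barrier? The calculation gives a -0.8 kcal/mol barrier at ωB97M-V/def2-TZVP//B3LYP-D3(BJ)/def2-SVP in the gas phase, in enthalpy, above the separated molecules. Beside it stands a 5.7 kcal/mol barrier at ωB97M-V/def2-TZVP//B3LYP-D3(BJ)/def2-SVP in the gas phase, in enthalpy, above the complex of the two partners. Counted from the separated molecules this barrier is negative: the two first bind to a complex 6.5 kcal/mol below them, and the saddle point still lies below where they started.

Where does the step end? The step closes with a reaction energy of -84.7 kcal/mol at ωB97M-V/def2-TZVP//B3LYP-D3(BJ)/def2-SVP in the gas phase, in enthalpy, between the separate, relaxed molecules of the two sides.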